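`CCC/[C:8](C)=[S+:9]/[O-:2].c1coc([C:3]#[CH:1])n1`

Start with the ring of five atoms at the saddle point, the reacting atoms C8, S9, O2, C1 and C3, and with the reaction that gathers them: `CCC/[C:8](C)=[S+:9]/[O-:2].c1coc([C:3]#[CH:1])n1>>CCC[C@@:8]1(C)[S:9][O:2][CH:1]=[C:3]1c1ncco1`. Take the two molecules one at a time. On the left you have `CCC/[C:8](C)=[S+:9]/[O-:2]`, a sulfine. What does it offer you? A chain of three atoms, C8, S9 and O2, with C8 double-bonded to S9 and O2 single-bonded to S9. The drawing puts a positive formal charge on S9 and a negative one on O2. The partner is `c1coc([C:3]#[CH:1])n1`, an alkyne, with a triple bond between C3 and C1. The step drawn here, read from left to right, is a 1,3-dipolar cycloaddition of a sulfine (a thiocarbonyl oxide) to an alkyne.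

What sits on the reacting atoms? C8 bears a methyl group and a propyl chain, so it carries no hydrogen. S9 and O2 bear no group at all. C1 bears one hydrogen. C3 bears an oxazole ring, joined through the ring carbon that stands between the ring oxygen and the ring nitrogen. So one alkyne carbon has a hydrogen and the other has a heterocycle next to it.

Now read across to the right-hand side, `CCC[C@@:8]1(C)[S:9][O:2][CH:1]=[C:3]1c1ncco1`. Which bonds change? C8-C3 forms, joining the carbon of the sulfine to the substituted alkyne carbon. O2-C1 forms, joining the oxygen to the alkyne carbon that bears the hydrogen. That makes two new bonds, one at each end of the chain. C8-S9 drops to a single bond. C3-C1 drops to a double bond. S9-O2 is drawn as a single bond on both sides, and the formal charges on S9 and O2 are gone from the drawing of the product.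

What do you have in the end? A neutral ring of five members, holding sulfur and oxygen side by side. C8 now carries four different neighbours: the methyl group, the propyl chain, S9 and C3. It is drawn with a defined configuration. C1 still has its hydrogen, and C3 still has its oxazole ring. How far have C8-C3 and O2-C1 come at the saddle point?

How far a bond has come means the share that it has made of its change in Wiberg bond order between the path's two ends; energies are electronic, at B3LYP-D3(BJ)/def2-SVP, in the gas phase, counted from the complex of the two partners. This step's barrier is 18.7 kcal/mol and its reaction energy -55.9 kcal/mol. The saddle point has C8-C3 at 2.47 Å (bond order 0.23) and O2-C1 at 1.91 Å (bond order 0.42). There the two forming bonds have come 30% of their way on the mean; in its class, 405 steps computed alike, the median is 30% and eight of ten lie between 28% and 31%: this step lies at that median. Halved at the median of their reaction energies, -57.5 kcal/mol, these steps show a median of 29% at the saddle points of the more downhill half and of 30% in the other half: within a point of each other: in this class the two halves do not part; this step is of the less downhill half. Three classes computed alike, in the order of their median reaction energies, each with that median and with the median of how far the bonds have come at its saddle points: this step's own class, 405 steps: -57.5 kcal/mol, 30%; 434 steps of the kind a 1,3-dipolar cycloaddition of an azide to an alkene: -21.0 kcal/mol, 35%; 49 steps of the kind a loss of carbon monoxide from a pyrrole-2,3-dione to an imidoylketene: +39.7 kcal/mol, 75%. In this step's class the bonds have come within 2 points of the class's median in eight of ten or more of the steps: so much to allow for on a next step of the class. Oxidised sulfur needs a larger basis than def2-SVP. On the same geometries the more reliable ωB97M-V/def2-TZVP gives this step a barrier of 26.2 kcal/mol and a reaction energy of -47.0 kcal/mol. At ωB97M-V/def2-TZVP the median reaction energy for this step's class would be about -50 kcal/mol in place of -57.5 kcal/mol. At ωB97M-V/def2-TZVP the median reaction energy for the loss of carbon monoxide from a pyrrole-2,3-dione to an imidoylketene would be about +31 kcal/mol in place of +39.7 kcal/mol.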